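Look at the reaction as drawn: `CO[c:5]1o[cH:9][cH:3][cH:8]1.CC(=O)OC[CH:1]=[O:2]>>CO[C@:5]12O[C@H:9]([CH:3]=[CH:8]1)[C@@H:1](COC(C)=O)[O:2]2`. You have the ring `CO[c:5]1[cH:8][cH:3][cH:9]o1` with a methoxy group on C5, and you have the aldehyde `CC(=O)OC[CH:1]=[O:2]` with an acetoxymethyl group on its carbonyl carbon C1. Swap that group for difluoromethyl and you have the partner `O=CC(F)F`, with the same ring to react with.

Which bonds must change? C9-C1 and C5-O2 form, and these two bonds close the new ring of the product. C1-O2 drops to a single bond, C9-C3 and C8-C5 each drop to a single bond, and C3-C8 rises to a double bond. Where does the change sit? The varied group stands on C1, an atom that gains a bond. The methoxy group stands on C5, which gains one too.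

What would you forecast from these structures alone? The forecaster reasoned that the reaction would turn on how readily the carbonyl would accept electrons. It reasoned that a difluoromethyl group on C1 would pull strongly and make C1 markedly more electrophilic. The forecaster thought the acetoxymethyl group would pull weakly with its ester oxygen one carbon removed from C1. The forecaster expected the difluoromethyl member to have the lower barrier, and it guessed a size for the gap.

The setting, unless another is named: electronic energy, ωB97M-V/def2-TZVP//B3LYP-D3(BJ)/def2-SVP, the gas phase, with a barrier measured from the separated molecules. Each member's transition state is the exo one; the endo paths are not compared here. The blind forecast that the difluoromethyl member would have the lower barrier holds: the barrier in electronic energy above the separated molecules at ωB97M-V/def2-TZVP//B3LYP-D3(BJ)/def2-SVP in the gas phase for the difluoromethyl member, 7.9 kcal/mol, is lower than that for the acetoxymethyl member, 13.5 kcal/mol. What separates the two members? In the calculation, the barrier in electronic energy above the separated molecules at ωB97M-V/def2-TZVP//B3LYP-D3(BJ)/def2-SVP in the gas phase of the acetoxymethyl member lies 5.6 kcal/mol above that of the difluoromethyl member. On the size of that difference, the blind forecast of 4.0 kcal/mol for the gap by which the difluoromethyl member would lie below the other, both barriers taken in electronic energy above the separated molecules at ωB97M-V/def2-TZVP//B3LYP-D3(BJ)/def2-SVP in the gas phase, came out 1.6 kcal/mol too small, which counts as a hit.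

Now open each transition state in turn. By bond order is meant the Wiberg bond order in the IAO basis, at B3LYP-D3(BJ)/def2-SVP. The varied group stands on C1. The next bond to ask about is C9-C1. The acetoxymethyl member shows lengths of 1.82 Å for C9-C1 and 2.18 Å for C5-O2 at the transition state of the acetoxymethyl member, and C9-C1 is further along than C5-O2 at the transition state of the acetoxymethyl member. The difluoromethyl member shows lengths of 1.84 Å for C9-C1 and 2.22 Å for C5-O2 at the transition state of the difluoromethyl member, and C9-C1 is further along than C5-O2 at the transition state of the difluoromethyl member. How do the two compare, bond by bond? The two members are about the same in the C9-C1 distance, the share of its change in bond order that C9-C1 has made and the share of its change in bond order that C5-O2 has made, all at the transition state. And the distance from the carbonyl oxygen to the ring? C5-O2 at the transition state of the acetoxymethyl member, 2.18 Å, is shorter than that bond at the transition state of the difluoromethyl member, 2.22 Å.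

Where on the path do you stand at these saddle points? The transition state is central in both members. Where does the step end? The reaction energy in electronic energy between the separate, relaxed molecules of the two sides at ωB97M-V/def2-TZVP//B3LYP-D3(BJ)/def2-SVP in the gas phase for the difluoromethyl member, -13.1 kcal/mol, is lower than that for the acetoxymethyl member, -7.9 kcal/mol. Finally, turn to the barriers at the geometry's own level, where the barrier in electronic energy above the separated molecules at B3LYP-D3(BJ)/def2-SVP in the gas phase for the difluoromethyl member, 4.8 kcal/mol, is lower than that for the acetoxymethyl member, 10.8 kcal/mol.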